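`C=C/[CH:2]=[N+:5](/C)[O-:7].C[C:6](C)=[CH:3]C(F)F`

When someone quotes "the barrier" of this step, which number do they mean?

Start with the ring of five atoms in which the bonds change at the transition state: C2, N5, O7, C6 and C3. Here is the reaction as drawn: `C=C/[CH:2]=[N+:5](/C)[O-:7].C[C:6](C)=[CH:3]C(F)F>>C=C[C@@H:2]1[N:5](C)[O:7][C:6](C)(C)[C@@H:3]1C(F)F`. On the left, C2 is doubly bonded to N5, which carries a formal plus charge, a methyl group and O7, which carries a formal minus charge. C2 also bears a vinyl group. In the other molecule, C3 and C6 are the two carbons of the double bond: C3 bears the difluoromethyl group and C6 bears two methyl groups. C2-C3 forms and O7-C6 forms. C2-N5 drops to a single bond, and C3-C6 drops to a single bond. The transition state is exo, with difluoromethyl as the reference group.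

As drawn, from left to right, this step is a 1,3-dipolar cycloaddition of a nitrone to an alkene.

How high is the climb from the two molecules to the saddle point? And how does that figure respond to the kind of energy, the level and the medium? We need a convention to begin with. Unless something else is named, an energy here is an electronic energy at ωB97M-V/def2-TZVP on geometries from B3LYP-D3(BJ)/def2-SVP in the gas phase and a barrier is counted from the separated molecules. For this saddle point, the calculation finds a barrier of 13.5 kcal/mol in electronic energy above the separated molecules at ωB97M-V/def2-TZVP//B3LYP-D3(BJ)/def2-SVP in the gas phase.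

Now keep the saddle point and go through the kinds of energy. Zero-point energy comes next, with a barrier of 14.8 kcal/mol in electronic energy with zero-point energy above the separated molecules at ωB97M-V/def2-TZVP//B3LYP-D3(BJ)/def2-SVP in the gas phase. Enthalpy brings a barrier of 14.1 kcal/mol in enthalpy above the separated molecules at ωB97M-V/def2-TZVP//B3LYP-D3(BJ)/def2-SVP in the gas phase. For free energy, the computed value is a barrier of 29.4 kcal/mol in free energy (harmonic, 1 atm) above the separated molecules at ωB97M-V/def2-TZVP//B3LYP-D3(BJ)/def2-SVP in the gas phase. Looked at as a shift, at B3LYP-D3(BJ)/def2-SVP in the gas phase, free energy (harmonic, 1 atm) in place of electronic energy raises the barrier, counted from the separated molecules, by 15.9 kcal/mol.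

The treatment of low modes after Grimme gives each vibration an entropy between that of a harmonic oscillator and that of a free rotor, closer to the rotor the softer the vibration, while zero-point energy and enthalpy stay harmonic. With that treatment, the calculation has a barrier of 29.4 kcal/mol in free energy (low modes after Grimme, 1 atm) above the separated molecules at ωB97M-V/def2-TZVP//B3LYP-D3(BJ)/def2-SVP in the gas phase. The standard state is the remaining choice. The harmonic treatment then yields a barrier of 27.5 kcal/mol in free energy (harmonic, 1 M) above the separated molecules at ωB97M-V/def2-TZVP//B3LYP-D3(BJ)/def2-SVP in the gas phase. The treatment after Grimme yields a barrier of 27.5 kcal/mol in free energy (low modes after Grimme, 1 M) above the separated molecules at ωB97M-V/def2-TZVP//B3LYP-D3(BJ)/def2-SVP in the gas phase.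

Next comes the level of theory. On the geometries optimised at B3LYP-D3(BJ)/def2-SVP, the saddle point's and those of the minima on both sides, the barrier in electronic energy above the separated molecules in the gas phase comes to 8.3 kcal/mol at B3LYP-D3(BJ)/def2-SVP, 20.2 kcal/mol at B3LYP/6-31G(d), 8.6 kcal/mol at B3LYP-D3(BJ)/6-31G(d), 14.3 kcal/mol at PBE0-D3(BJ)/def2-TZVP and 13.5 kcal/mol at ωB97M-V/def2-TZVP. Each alternative can also be read as a shift. In electronic energy in the gas phase, the change from B3LYP-D3(BJ)/def2-SVP to B3LYP/6-31G(d)//B3LYP-D3(BJ)/def2-SVP raises the barrier, counted from the separated molecules, by 11.9 kcal/mol. In the same way, in electronic energy in the gas phase, the change from B3LYP-D3(BJ)/def2-SVP to B3LYP-D3(BJ)/6-31G(d)//B3LYP-D3(BJ)/def2-SVP moves the barrier, counted from the separated molecules, by 0.3 kcal/mol: the two values count as about the same. Likewise, in electronic energy in the gas phase, the change from B3LYP-D3(BJ)/def2-SVP to PBE0-D3(BJ)/def2-TZVP//B3LYP-D3(BJ)/def2-SVP raises the barrier, counted from the separated molecules, by 6.0 kcal/mol.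

Two continuum models of each of two solvents remain. The barrier, counted from the separated molecules, rises by 4.3 kcal/mol on the way from the gas phase into a conductor-like polarizable continuum model of acetonitrile, at B3LYP-D3(BJ)/def2-SVP, in electronic energy. Alongside it, the barrier, counted from the separated molecules, rises by 4.2 kcal/mol on the way from the gas phase into the SMD (solvation model based on density) continuum model of acetonitrile, at B3LYP-D3(BJ)/def2-SVP, in electronic energy. For the other solvent, the barrier, counted from the separated molecules, rises by 2.3 kcal/mol on the way from the gas phase into a conductor-like polarizable continuum model of toluene, at B3LYP-D3(BJ)/def2-SVP, in electronic energy. Its second model has this result: the barrier, counted from the separated molecules, rises by 2.9 kcal/mol on the way from the gas phase into the SMD (solvation model based on density) continuum model of toluene, at B3LYP-D3(BJ)/def2-SVP, in electronic energy.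

And where does the step lead? The step ends with a reaction energy that comes to -12.8 kcal/mol in electronic energy between the minima at the two ends of the path at B3LYP-D3(BJ)/def2-SVP in the gas phase. The path closes on a reaction energy that comes to -21.5 kcal/mol in electronic energy between the minima at the two ends of the path at ωB97M-V/def2-TZVP//B3LYP-D3(BJ)/def2-SVP in the gas phase.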